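Two paths leave from one pair of molecules, `COC(=O)C[C:4]#[N+:1][S-:9]` and `CO/[CH:3]=[CH:8]/C`, and what has to be settled first is what separates them. The first molecule offers two reacting ends. One is C4, triply bonded to N1. The other is S9, the terminal sulfur on N1, with a formal negative charge against the formal positive charge on N1. The ester group stands on the methylene next to C4, and none of its bonds is among those that change. The second molecule offers the double bond C3-C8, and its two carbons differ: C3 bears the methoxy group, C8 the methyl group. That difference makes the fork.

In the methoxy-bearing carbon at carbon path, C4-C3 forms and S9-C8 forms: `COC(=O)C[C:4]#[N+:1][S-:9].CO/[CH:3]=[CH:8]/C>>COC(=O)C[C:4]1=[N:1][S:9][C@@H:8](C)[C@@H:3]1OC`. In the methoxy-bearing carbon at sulfur path, the partners swap, and C4-C8 forms and S9-C3 forms: `COC(=O)C[C:4]#[N+:1][S-:9].CO/[CH:3]=[CH:8]/C>>COC(=O)C[C:4]1=[N:1][S:9][C@H:3](OC)[C@H:8]1C`. Either way two bonds form and C3-C8 drops to a single bond, while C4-N1, a triple bond as drawn in the reactant, stands as a double bond in the product. Each product holds a five-membered ring.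

Three things remain open. How far has each new bond come at each transition state? How high does each saddle point stand above the common zero? And what sets the two transition states apart?

Progress needs a yardstick: by bond order is meant the Wiberg bond order in the IAO basis, at B3LYP-D3(BJ)/def2-SVP.

Take the methoxy-bearing carbon at carbon path, where C4 meets C3 and S9 meets C8. How much of each bond exists at the saddle point? In the calculation, C4-C3 has covered 34% of the way to its product bond order at the transition state of the methoxy-bearing carbon at carbon path, and S9-C8 has covered 27% of the way to its product bond order.

Now the swapped pairing, the methoxy-bearing carbon at sulfur path, where C4 meets C8 and S9 meets C3. The same question applies. Here C4-C8 has covered 29% of the way to its product bond order at the transition state of the methoxy-bearing carbon at sulfur path, and S9-C3 has covered 17% of the way to its product bond order.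

Percentages of bond order are one thing; the height of each saddle point is the next thing to ask about. What follows is electronic energy at ωB97M-V/def2-TZVP on geometries from B3LYP-D3(BJ)/def2-SVP in the gas phase wherever nothing else is named, with each barrier counted from the separated molecules. Set side by side, from the methoxy-bearing carbon at sulfur path to the methoxy-bearing carbon at carbon path the barrier in electronic energy above the separated molecules at ωB97M-V/def2-TZVP//B3LYP-D3(BJ)/def2-SVP in the gas phase goes up by 2.5 kcal/mol, from 8.6 kcal/mol to 11.1 kcal/mol.

What verdict do these two barriers allow? The methoxy-bearing carbon at sulfur path is favoured over the methoxy-bearing carbon at carbon path, of the paths computed.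

A sceptic still wants to know what differs at the two saddle points, one question at a time. How much bond making has happened at each? The mean share of their change in bond order that the two forming bonds have made at the transition state of the methoxy-bearing carbon at sulfur path, 23%, is smaller than that at the transition state of the methoxy-bearing carbon at carbon path, 31%. How do the two saddle points compare in synchronicity? The synchronicity at the transition state of the methoxy-bearing carbon at sulfur path, 0.75, is smaller than that at the transition state of the methoxy-bearing carbon at carbon path, 0.88. And where do they stand on the way from the reactants to the products? The transition state is early in both paths.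

The two products also differ, with the methoxy group on the ring carbon bonded to sulfur in one and on the ring carbon bonded to C4 in the other. What separates them in energy? The reaction energy in electronic energy between the separate, relaxed molecules of the two sides at ωB97M-V/def2-TZVP//B3LYP-D3(BJ)/def2-SVP in the gas phase on the methoxy-bearing carbon at carbon path, -51.4 kcal/mol, is higher than that on the methoxy-bearing carbon at sulfur path, -53.2 kcal/mol.

One check remains: how far does the gap between the barriers hang on the level of theory? The level that supplied the geometries offers a second pair of barriers to set beside the first. The barrier in electronic energy above the separated molecules at B3LYP-D3(BJ)/def2-SVP in the gas phase on the methoxy-bearing carbon at sulfur path, 2.6 kcal/mol, is lower than that on the methoxy-bearing carbon at carbon path, 5.3 kcal/mol.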